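`C/[CH:5]=[CH:3]/C.CC(C)[C:9](=[O:6])[O:10][OH:4]>>C[C@@H:5]1[C@@H:3](C)[O:4]1.CC(C)[C:9]([OH:6])=[O:10]`

`C/[CH:5]=[CH:3]/CO.CC(C)[C:9](=[O:6])[O:10][OH:4]>>C[C@H:5]1[C@H:3](CO)[O:4]1.CC(C)[C:9]([OH:6])=[O:10]`

As drawn, from left to right, either reaction is an epoxidation of an alkene by a peracid (the Prilezhaev reaction).

Both reactions use the same oxidant, peroxyisobutyric acid, in which the carbonyl carbon C9 is double-bonded to O6 and single-bonded to O10, and O10 is joined to O4, which carries H4. Both alkenes have a trans double bond between C5 and C3, and C5 bears a methyl group. The alkene is trans-butene in the methyl member and crotyl alcohol in the hydroxymethyl member. The bond changes are the same in both reactions. C5-O4 and C3-O4 form, and C5-C3 drops to a single bond. The O4-O10 and O4-H4 bonds break, and H4-O6 forms. C9-O6 drops to a single bond, and O10-C9 rises to a double bond. The one group that is changed sits on C3: a methyl group in the methyl member, a hydroxymethyl group in the hydroxymethyl member. C3 gains a bond to O4, which places this group directly on a reacting atom. Each reaction gives an epoxide and isobutyric acid. The epoxide has a three-membered ring of two carbons and one oxygen. Its ring carbons bear two methyl groups in the methyl member, and one methyl and one hydroxymethyl group in the hydroxymethyl member.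

Gaps of 1.0 kcal/mol or less are left uncalled; a barrier means, for both members, the height above the separated molecules; all barriers here are electronic energies in the gas phase; each structure is the one optimised at B3LYP-D3(BJ)/def2-SVP, whatever the level of its energy. The methyl member comes to a barrier of 10.2 kcal/mol at B3LYP-D3(BJ)/def2-SVP, the hydroxymethyl member to one of 6.6 kcal/mol: the hydroxymethyl member has the lower barrier, by 3.6 kcal/mol. At ωB97M-V/def2-TZVP the calculation gives 21.5 kcal/mol for the methyl member and 19.5 kcal/mol for the hydroxymethyl member; the hydroxymethyl member's is the lower by 2.0 kcal/mol. The barriers move by +11.3 kcal/mol for the methyl member and by +12.9 kcal/mol for the hydroxymethyl member between B3LYP-D3(BJ)/def2-SVP and ωB97M-V/def2-TZVP; the gap, the hydroxymethyl member's barrier less the methyl member's, goes from -3.6 kcal/mol to -2.0 kcal/mol: a move of 1.6 kcal/mol. Over 474 counted pairs, made of 397 reactions of this class, 11.5 kcal/mol is the median size of a barrier's move and 0.7 kcal/mol that of a gap's; eight of ten gaps move by 1.3 kcal/mol or less; taken over the 354 pairs whose gap is called at B3LYP-D3(BJ)/def2-SVP: the same order at ωB97M-V/def2-TZVP in 334, the other order in 2, too close to call in 18; this pair is one of those counted. Turning to a further pair of the class, the gap at B3LYP-D3(BJ)/def2-SVP stands for the gap at ωB97M-V/def2-TZVP, give or take 1.3 kcal/mol in eight cases of ten; against a gap's 0.7 kcal/mol, a barrier's own median move is 11.5 kcal/mol: twice as much or more; what is counted is what the change of level does to a pair's gap, not the error of either level. Worked on this pair: a move of 1.6 kcal/mol, beyond the allowance of 1.3 kcal/mol; the pair's order holds: the hydroxymethyl member has the lower barrier at B3LYP-D3(BJ)/def2-SVP and at ωB97M-V/def2-TZVP.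

How often such an estimate holds was counted on some computed cases of the class; for further cases it may hold less often.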